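A: On seeing `CC(=O)O/[CH:3]=[CH:1]/[CH:9]=[CH:5]/CCC[CH:7]=[CH2:2]>>CC(=O)O[C@@H:3]1[CH2:2][C@H:7]2CCC[C@@H:5]2[CH:9]=[CH:1]1`, the forecaster thought of a diene and a plain alkene meeting within one chain.

B: What class of step is that?

A: As drawn, from left to right, this step is an intramolecular Diels-Alder reaction.

B: Then read the structures for me. What has to change?

A: The diene runs C3, C1, C9, C5, with the acetoxy group on C3. The vinyl group C7 and C2 is joined to C5 through three carbons. Two bonds form, C5-C7 and C3-C2. C9-C1 rises to a double bond, while C5-C9, C1-C3 and C7-C2 each drop to a single bond. The product `CC(=O)O[C@H]1C=C[C@H]2CCC[C@@H]2C1` has a six-membered ring fused to a five-membered ring, and the acetoxy group stands on the six-membered ring.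

B: How did the forecaster reason toward the barrier?

A: The forecaster reasoned that an alkene with no activating group would give little assistance. It expected the barrier of an essentially unassisted reaction. That barrier should be somewhat reduced by the intramolecular setting, which would spare the cost of bringing the partners together.

B: Would the acetoxy group make no difference?

A: The forecaster reasoned that the group would raise the electron density of the diene, but it expected little from that with a plain alkene as the partner.

B: And the two new bonds?

A: The forecaster argued that the acetoxy donor would concentrate electron density at C5. It expected C5-C7, at the tethered carbon, to be the shorter bond and C3-C2 to be the longer one.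

B: Where on the path should the saddle point sit?

A: The forecaster judged that the partial bonds would be incomplete while the pi systems would be substantially distorted, and it concluded that the transition state would be central.

B: Now the calculation. How high is the climb?

A: Unless the sentence names something else, read every energy as electronic energy at ωB97M-V/def2-TZVP on geometries from B3LYP-D3(BJ)/def2-SVP in the gas phase and every barrier as measured from the minimum at the reactant end of the path. The calculation gives a 23.6 kcal/mol barrier above the minimum at the reactant end of the path, in electronic energy at ωB97M-V/def2-TZVP//B3LYP-D3(BJ)/def2-SVP in the gas phase. The blind forecast of 26.0 kcal/mol for the barrier in electronic energy above the minimum at the reactant end of the path at ωB97M-V/def2-TZVP//B3LYP-D3(BJ)/def2-SVP in the gas phase was 2.4 kcal/mol too high.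

B: And the far end of the path?

A: The step ends with a reaction energy that comes to -39.3 kcal/mol between the minima at the two ends of the path, in electronic energy at ωB97M-V/def2-TZVP//B3LYP-D3(BJ)/def2-SVP in the gas phase.

B: What does the saddle point itself look like?

A: At the saddle point the ring fusion is trans. The optimised structure carries a single imaginary frequency of 498i cm-1. In that mode, of the stretching of the two forming bonds in the imaginary mode, C5-C7 makes up 48%; of the stretching of the two forming bonds in the imaginary mode, C3-C2 makes up 52%. The same structure has C5-C7 at 2.20 Å at the transition state. The forecast of 2.18 Å for C5-C7 was 0.02 Å too short, which counts as a hit. The other new bond comes in with C3-C2 at 2.24 Å. The forecast of 2.30 Å for C3-C2 was 0.06 Å too long, which counts as a hit.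

B: Set the two side by side, and then give me the finished bonds.

A: C5-C7 at the transition state, 2.20 Å, is shorter than C3-C2, 2.24 Å. In the product the two stand as C5-C7 at 1.53 Å at the product end of the path and C3-C2 at 1.54 Å.

B: What about the electrons at the saddle point?

A: Bond orders are Wiberg bond orders in the IAO basis and charges are IAO charges, at B3LYP-D3(BJ)/def2-SVP. The bond order of C5-C7 at the transition state, 0.36, and that of C3-C2, 0.36, are about the same. Along the diene chain the computed structure has a bond order of 1.39 for C9-C1 at the transition state, a bond order of 1.46 for C5-C9 and a bond order of 1.45 for C1-C3. The vinyl group has a bond order of 1.51 for C7-C2.

B: Is there any intermediate on the way?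

A: The path has a single stage, and along the path C3-C2 and C5-C7 change together.

B: Where on the path does that put the transition state?

A: The two forming bonds have made 36% of their change in bond order on average at the transition state. The blind forecast that the transition state would be central does not hold: the transition state is early.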